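`O=C(C(F)(F)F)[C@@H:5]1[CH2:8][C@@H:11]2[CH:9]=[CH:1][C@H:6]1[CH:3]=[CH:7]2`

I read the drawing atom by atom. C5 carries the trifluoroacetyl group. C8, its neighbour, is a methylene end with no substituent. C5 is bonded to C6, and C8 is bonded to C11. C6 and C11 are the two bridgeheads. Besides the pair C5 and C8, two more pairs link them: C9 with C1, and C3 with C7. Each of those pairs is drawn with a double bond.

I write the step down: `O=C(C(F)(F)F)[C@@H:5]1[CH2:8][C@@H:11]2[CH:9]=[CH:1][C@H:6]1[CH:3]=[CH:7]2>>O=C(C(F)(F)F)[CH:5]=[CH2:8].[cH:11]1[cH:9][cH:1][cH:6][cH:3][cH:7]1`.

The step drawn here, read from left to right, is a retro-Diels-Alder loss of an alkene from a bicyclooctadiene to an arene.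

I commit to the bookkeeping. C11-C8 breaks. C6-C5 breaks. C5-C8 rises to a double bond in `C=CC(=O)C(F)(F)F`. The six carbons C11, C9, C1, C6, C3 and C7 remain as the ring of `c1ccccc1`.

From these structures the forecaster reasoned that the driving force would be large. It expected the ring to gain strongly on becoming benzene. It expected the bridge to gain a conjugated double bond. It concluded that the transition state should be early. The forecaster reasoned that negative character on C5 would be stabilised by the carbonyl. It expected C11-C8 to have no such help at the methylene end. It concluded that C6-C5 would change before C11-C8. It pictured one continuous motion of both bonds through a single saddle. It expected no intermediate and a path in one stage. The forecaster reasoned that breaking two carbon-carbon single bonds would cost a good deal. It expected the acyl group to lower the cost of the first rupture. It expected the ring's gain to be felt already at the transition state.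

Now I follow the path. Energies need a convention: the level is B3LYP-D3(BJ)/def2-SVP in the gas phase and the energies are given in electronic energy, unless something else is named; a barrier is counted from the minimum at the reactant end of the path. Bonds need one too: the charges are IAO charges and the bond orders are of Wiberg's kind, in the IAO basis.

I watch C11-C8 and C6-C5. 3% into the stretch of the path in which the bonds change, the electronic energy at B3LYP-D3(BJ)/def2-SVP in the gas phase stands at 4.7 kcal/mol above the minimum at the reactant end of the path; C11-C8 is 1.59 Å long (bond order 0.93), C6-C5 is 1.76 Å long (0.82).

Where does the transition state lie? The transition state lies at 46% of the stretch of the path in which the bonds change. The blind forecast that the transition state would be early does not hold: judged by how far the bond changes have come, the transition state is central.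

How high is it? The climb comes out as a barrier of 18.2 kcal/mol in electronic energy above the minimum at the reactant end of the path at B3LYP-D3(BJ)/def2-SVP in the gas phase. A second level gives a barrier of 26.8 kcal/mol in electronic energy above the minimum at the reactant end of the path at ωB97M-V/def2-TZVP//B3LYP-D3(BJ)/def2-SVP in the gas phase. For the height, the blind forecast of 32.0 kcal/mol for the barrier in electronic energy above the minimum at the reactant end of the path at B3LYP-D3(BJ)/def2-SVP in the gas phase was 13.8 kcal/mol too high.

Do C11-C8 and C6-C5 change together or one after the other? The blind forecast that C6-C5 would change before C11-C8 along the path holds: along the path C11-C8 lags behind C6-C5. I pin that down bond by bond: C6-C5 is half changed at 34% of the stretch of the path in which the bonds change, and C11-C8 is half changed at 57% of that stretch.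

The blind forecast that the path would run in one stage holds: the path has a single stage.

I return to C11-C8 and C6-C5. 96% into the stretch of the path in which the bonds change, the electronic energy at B3LYP-D3(BJ)/def2-SVP in the gas phase stands at 2.5 kcal/mol below the minimum at the reactant end of the path; C11-C8 is 2.49 Å long (bond order 0.09), C6-C5 is 2.82 Å long (0.03).

At 96% of that stretch the path is not yet at its end: the energy there lies 10.0 kcal/mol above the minimum at the product end of the path. End to end, the calculation gives a -12.5 kcal/mol reaction energy in electronic energy between the minima at the two ends of the path at B3LYP-D3(BJ)/def2-SVP in the gas phase.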